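Two bonds change in `C[C@H](CCCN)Nc1c2[n:3]cc(C)cc2cc(OC)c1.[CH3:7][Br:8]>>C[C@H](CCCN)Nc1c2c(cc(C)c[n+:3]2[CH3:7])cc(c1)OC.[Br-:8]`: N3-C7 forms and C7-Br8 breaks. In the product N3 bears a formal positive charge, and the bromine stands alone as bromide. The second reaction uses the same substrate with a different partner: `O(c1cc2cc(c[n:3]c2c(N[C@H](C)CCCN)c1)C)C.C[CH2:7][Br:8]>>c1c(cc2c([n+:3]1[CH2:7]C)c(cc(c2)OC)N[C@H](C)CCCN)C.[Br-:8]`. The same two bonds change there, under the same labels. The substrate is drawn identically in both, with its methoxy group, its ring methyl group and its side chain with the stereocentre and the terminal amine. The one change is on C7, the carbon bonded to bromine in the reactants and to nitrogen in the products. In the bromomethane C7 carries three hydrogens; in the bromoethane it carries two hydrogens and a methyl group. The altered atom is the very carbon at which both bonds change. Each step is a displacement of halide from an alkyl halide by a pyridine-type ring nitrogen.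

That leaves three things open for a chemist planning this alkylation. How high is the barrier with each partner? How long is N3-C7 at each transition state? How long is C7-Br8 there?

On the energies: counting starts at the complex of the two partners, with gas-phase electronic energy, where nothing else is named. Behind both energies and geometries stands a neural network potential, OrbMol v2. With the two partners side by side in the calculation, from the bromomethane member to the bromoethane member the barrier goes up by 5.5 kcal/mol, from 31.5 kcal/mol to 37.0 kcal/mol. A single initial conformer lies behind the barrier.

Now the two transition states, one bond at a time. Take the forming bond from the ring nitrogen to the altered carbon. The optimised structures show that N3-C7 at the transition state of the bromomethane member, 1.96 Å, and that bond at the transition state of the bromoethane member, 1.94 Å, are about the same. Then comes the bond to bromine, the one that breaks, on that same carbon. In the computed structures, C7-Br8 at the transition state of the bromoethane member, 2.60 Å, is longer than that bond at the transition state of the bromomethane member, 2.49 Å. The potential approximates ωB97M-V/def2-TZVPD.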